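Start with what sits around the reacting carbon. In `N#Cc1ccc([CH2:3][Br:9])cc1` C3 is a methylene carbon that carries Br9 and hangs on a benzene ring, and the ring carries a cyano group opposite to that methylene. The partner `O[O-:4]` has its negative charge on O4, and O4 is bonded to a second oxygen that bears the hydrogen. O4-C3 forms and C3-Br9 breaks, giving `N#Cc1ccc(COO)cc1` and `[Br-]`.

The forecaster reasoned that the oxygen next to O4 should make the anion a sharper nucleophile. It thought bromide would leave readily. The forecaster argued that the ring and its cyano group could spread out the charge at the saddle point, which should ease the climb. It also reasoned that the anion would give up part of its solvent stabilisation on the way up, so the climb should stay clear of zero. For the reaction energy the forecaster argued that the new bond to oxygen should outweigh the bond to bromine, and that the charge should sit well on bromide.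

Now the numbers need a convention: barriers are counted from the separated molecules; the geometries were optimised in that medium too; unless something else is named they are given in electronic energy, in a conductor-like polarizable continuum model of acetonitrile, at ωB97M-V/def2-TZVP//B3LYP-D3(BJ)/ma-def2-SVP (with p functions on hydrogen). On that footing the saddle point shows a barrier in electronic energy above the separated molecules at ωB97M-V/def2-TZVP//B3LYP-D3(BJ)/ma-def2-SVP (with p functions on hydrogen) in a conductor-like polarizable continuum model of acetonitrile that comes to -0.5 kcal/mol. The blind forecast of 15.0 kcal/mol for the barrier in electronic energy above the separated molecules at ωB97M-V/def2-TZVP//B3LYP-D3(BJ)/ma-def2-SVP (with p functions on hydrogen) in a conductor-like polarizable continuum model of acetonitrile lies 15.5 kcal/mol over the calculated value. For the energy of the whole step, the blind forecast of -25.0 kcal/mol for the reaction energy in electronic energy between the separate, relaxed molecules of the two sides at ωB97M-V/def2-TZVP//B3LYP-D3(BJ)/ma-def2-SVP (with p functions on hydrogen) in a conductor-like polarizable continuum model of acetonitrile lies 24.8 kcal/mol over the calculated value.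

What does the same saddle point look like in other kinds of energy? With vibrations included, going from electronic energy to electronic energy with zero-point energy at B3LYP-D3(BJ)/ma-def2-SVP (with p functions on hydrogen) in a conductor-like polarizable continuum model of acetonitrile moves the barrier, counted from the separated molecules, by 0.4 kcal/mol, which counts as about the same. One rung on, going from electronic energy to enthalpy at B3LYP-D3(BJ)/ma-def2-SVP (with p functions on hydrogen) in a conductor-like polarizable continuum model of acetonitrile moves the barrier, counted from the separated molecules, by 0.4 kcal/mol, which counts as about the same. The next rung is the free energy, where the calculation has a barrier in free energy (harmonic, 1 atm) above the separated molecules at ωB97M-V/def2-TZVP//B3LYP-D3(BJ)/ma-def2-SVP (with p functions on hydrogen) in a conductor-like polarizable continuum model of acetonitrile that comes to 10.2 kcal/mol. Soft vibrations can be handled differently: after Grimme, the entropy of each vibration lies between that of a harmonic oscillator and that of a free rotor, nearer the rotor the softer the vibration, while zero-point energy and enthalpy remain harmonic. Treated that way, the step has a barrier in free energy (low modes after Grimme, 1 atm) above the separated molecules at ωB97M-V/def2-TZVP//B3LYP-D3(BJ)/ma-def2-SVP (with p functions on hydrogen) in a conductor-like polarizable continuum model of acetonitrile that comes to 10.7 kcal/mol. With the other standard state one finds a barrier in free energy (low modes after Grimme, 1 M) above the separated molecules at ωB97M-V/def2-TZVP//B3LYP-D3(BJ)/ma-def2-SVP (with p functions on hydrogen) in a conductor-like polarizable continuum model of acetonitrile that comes to 8.8 kcal/mol.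

The remaining question is where the count starts. The two partners form a complex on the way in, and from there the optimised structures yield a barrier in electronic energy above the complex of the two partners at ωB97M-V/def2-TZVP//B3LYP-D3(BJ)/ma-def2-SVP (with p functions on hydrogen) in a conductor-like polarizable continuum model of acetonitrile that comes to 3.6 kcal/mol. The free-energy counterpart from that complex is a barrier in free energy (low modes after Grimme, 1 M) above the complex of the two partners at ωB97M-V/def2-TZVP//B3LYP-D3(BJ)/ma-def2-SVP (with p functions on hydrogen) in a conductor-like polarizable continuum model of acetonitrile that comes to 4.4 kcal/mol. As for the distance between the two zeros, counted from the complex of the two partners the barrier in electronic energy at B3LYP-D3(BJ)/ma-def2-SVP (with p functions on hydrogen) in a conductor-like polarizable continuum model of acetonitrile is 2.9 kcal/mol higher than counted from the separated molecules. Keep basis-set superposition in mind: with a double-zeta basis, partners that sit close use each other's basis functions, so the complex and the saddle point both come out a few kcal/mol too low relative to the separated molecules.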